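`Clc1ccccc1/[CH:4]=[S+:5]/[O-:7].FC(F)(F)[C:3]#[CH:6]`

I start with the ring of five reacting atoms, C3, C4, S5, O7 and C6, in this reaction: `Clc1ccccc1/[CH:4]=[S+:5]/[O-:7].FC(F)(F)[C:3]#[CH:6]>>FC(F)(F)[C:3]1=[CH:6][O:7][S:5][C@@H:4]1c1ccccc1Cl`. As drawn, from left to right, this step is a 1,3-dipolar cycloaddition of a sulfine (a thiocarbonyl oxide) to an alkyne. I read the partners off the drawing. C4 bears the chlorophenyl group and is joined to S5, and S5 carries O7. C3 bears the trifluoromethyl group, and C6 carries a hydrogen. Two bonds form: C4-C3 and O7-C6. C4-S5 drops to a single bond, and C3-C6 drops from a triple to a double bond. The drawn product is a five-membered ring, and S5 stays bonded to both C4 and O7.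

Now my questions. How high is the saddle point? Does the number hold its place when I change the kind of energy? From where do I count it? I fix the convention before going on. Energies are given in electronic energy at ωB97M-V/def2-TZVP//B3LYP-D3(BJ)/def2-SVP in the gas phase, unless something else is named, and a barrier is counted from the separated molecules. On that convention, the step faces a barrier of 16.2 kcal/mol in electronic energy above the separated molecules at ωB97M-V/def2-TZVP//B3LYP-D3(BJ)/def2-SVP in the gas phase.

I go through the kinds of energy one at a time. Zero-point energy comes in, and I write down a barrier of 17.2 kcal/mol in electronic energy with zero-point energy above the separated molecules at ωB97M-V/def2-TZVP//B3LYP-D3(BJ)/def2-SVP in the gas phase. Enthalpy is next, with a barrier of 16.8 kcal/mol in enthalpy above the separated molecules at ωB97M-V/def2-TZVP//B3LYP-D3(BJ)/def2-SVP in the gas phase. Then I turn to free energy, and the calculation has a barrier of 29.4 kcal/mol in free energy (harmonic, 1 atm) above the separated molecules at ωB97M-V/def2-TZVP//B3LYP-D3(BJ)/def2-SVP in the gas phase.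

The harmonic picture is one choice for the soft vibrations, so I define the alternative. The treatment of low modes after Grimme gives each vibration an entropy between that of a harmonic oscillator and that of a free rotor, nearer the rotor the softer the vibration, while zero-point energy and enthalpy stay harmonic. With it I note a barrier of 30.7 kcal/mol in free energy (low modes after Grimme, 1 atm) above the separated molecules at ωB97M-V/def2-TZVP//B3LYP-D3(BJ)/def2-SVP in the gas phase.

The standard state is the last switch. The harmonic treatment now has a barrier of 27.5 kcal/mol in free energy (harmonic, 1 M) above the separated molecules at ωB97M-V/def2-TZVP//B3LYP-D3(BJ)/def2-SVP in the gas phase. The Grimme treatment has a barrier of 28.8 kcal/mol in free energy (low modes after Grimme, 1 M) above the separated molecules at ωB97M-V/def2-TZVP//B3LYP-D3(BJ)/def2-SVP in the gas phase.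

Now the zero. The two partners also form a complex, and I can count from that instead. From there, the step has a barrier of 22.1 kcal/mol in electronic energy above the complex of the two partners at ωB97M-V/def2-TZVP//B3LYP-D3(BJ)/def2-SVP in the gas phase. The same saddle point also carries a barrier of 24.8 kcal/mol in free energy (low modes after Grimme, 1 M) above the complex of the two partners at ωB97M-V/def2-TZVP//B3LYP-D3(BJ)/def2-SVP in the gas phase. How far apart do the two zeros lie? Counted from the complex of the two partners the barrier in electronic energy at B3LYP-D3(BJ)/def2-SVP in the gas phase is 9.1 kcal/mol higher than counted from the separated molecules. Keep basis-set superposition in mind: with a double-zeta basis, partners that sit close use each other's basis functions, so the complex and the saddle point both come out a few kcal/mol too low relative to the separated molecules.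

Where does the step lead? I take a reaction energy in electronic energy between the minima at the two ends of the path at ωB97M-V/def2-TZVP//B3LYP-D3(BJ)/def2-SVP in the gas phase that comes to -53.6 kcal/mol. I also note a reaction energy in electronic energy between the minima at the two ends of the path at B3LYP-D3(BJ)/def2-SVP in the gas phase that comes to -60.6 kcal/mol.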